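In `BrC=[C:7]=[O:5].O=[C:4]=[CH:3]C(F)(F)F>>O=[C:4]1[O:5]/[C:7](=C/Br)[C@H:3]1C(F)(F)F`, the trifluoromethyl group sits directly on the reacting atom C3, and bromine sits on the carbon next to the reacting atom C7. C4 bears its own oxygen beside C3, and O5 is bonded to C7 alone.

As drawn, from left to right, this step is a [2+2] cycloaddition of two ketenes to a 4-alkylidene beta-lactone (the diketene type).

What is each molecule? The ketene with bromine has C7 as its central carbon, doubly bonded to O5 on one side and on the other to a carbon that bears bromine and one hydrogen. The ketene with the trifluoromethyl group has C4 as its central carbon, doubly bonded to an unlabelled oxygen and to C3, and C3 bears one hydrogen beside the trifluoromethyl group.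

Which bonds form? Two bonds form, and each joins one ketene to the other. C3-C7 forms between the substituted end of the trifluoromethyl ketene and the central carbon of the bromine ketene. C4-O5 forms between the central carbon of the trifluoromethyl ketene and the oxygen of the bromine ketene.

Which bonds change without breaking? No bond breaks. C3-C4 drops to a single bond, and C7-O5 drops to a single bond; each pair of atoms stays joined.

What is new in the product? A four-membered ring of C3, C4, O5 and C7 now stands in `O=[C:4]1[O:5]/[C:7](=C/Br)[C@H:3]1C(F)(F)F`. O5 links C4 and C7 as a ring oxygen, and C4 keeps its unlabelled oxygen as a carbonyl group. C7 keeps its double bond to the carbon with bromine, now outside the ring, and C3 is drawn as a stereocentre.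

Electronic energies in the gas phase, barriers from the separated molecules; both levels on geometries from B3LYP-D3(BJ)/def2-SVP.

Between B3LYP-D3(BJ)/def2-SVP and B3LYP-D3(BJ)/def2-TZVP this step's barrier moves by +2.8 kcal/mol: from 23.1 kcal/mol to 25.9 kcal/mol. Among the 266 steps of its class computed alike the median move is +2.5 kcal/mol; between +1.2 kcal/mol and +3.4 kcal/mol lie eight of ten: this step lies inside that span. A next step of this class computed alike: its barrier at B3LYP-D3(BJ)/def2-SVP plus the class's median, give or take 1.3 kcal/mol, is what to expect at B3LYP-D3(BJ)/def2-TZVP: it held in eight of ten or more of these steps. This step's own sum, 25.6 kcal/mol, misses its barrier at B3LYP-D3(BJ)/def2-TZVP by 0.3 kcal/mol: within the allowance.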